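What sits on the reacting atoms? The drawing has to be seen first: `CC[C:5](=O)[O:9]/[CH:1]=[N:6]/c1cccc(C#N)c1>>CC[C:5](=O)[N:6](c1cccc(C#N)c1)[CH:1]=[O:9]`. On the left, C5 carries an ethyl group and a carbonyl oxygen and is joined to O9. O9 sits on C1, which bears one hydrogen and a double bond to N6. N6 carries a benzene ring with a cyano group in the meta position. On the right, C5 sits on N6, and C1 has become a formyl carbon on the same nitrogen. So the N6-C5 bond forms and the O9-C5 bond breaks, while C1-O9 rises to a double bond and C1-N6 drops to a single bond. The step drawn here, read from left to right, is a Mumm rearrangement.

What would that exchange cost? The forecaster reasoned that N6 would attack weakly because its lone pair would be delocalized into a deactivated aryl ring. The forecaster expected O9 to be a good leaving group as its bond to C1 became a carbonyl. The forecaster judged the barrier from these two opposing points. And where should the step end? The forecaster argued that an imide with two carbonyl groups on nitrogen would be a more stable arrangement than the ester and imine it would replace, so the step should run downhill; it thought a twisted imide would limit the gain.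

Before any figure can be trusted, its terms must be fixed: what follows is electronic energy at ωB97M-V/def2-TZVP on geometries from B3LYP-D3(BJ)/def2-SVP in the gas phase, with each barrier counted from the reactant at its lowest located minimum, wherever nothing else is named. For the saddle point, the calculation finds a barrier of 24.7 kcal/mol at ωB97M-V/def2-TZVP//B3LYP-D3(BJ)/def2-SVP in the gas phase, in electronic energy, above the reactant at its lowest located minimum. The blind forecast of 28.0 kcal/mol for the barrier in electronic energy above the reactant at its lowest located minimum at ωB97M-V/def2-TZVP//B3LYP-D3(BJ)/def2-SVP in the gas phase came out 3.3 kcal/mol too high.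

Does that figure depend on the kind of energy quoted? With zero-point energy the step shows a barrier of 24.0 kcal/mol at ωB97M-V/def2-TZVP//B3LYP-D3(BJ)/def2-SVP in the gas phase, in electronic energy with zero-point energy, above the reactant at its lowest located minimum. Enthalpy gives a barrier of 23.6 kcal/mol at ωB97M-V/def2-TZVP//B3LYP-D3(BJ)/def2-SVP in the gas phase, in enthalpy, above the reactant at its lowest located minimum. Free energy brings a barrier of 24.9 kcal/mol at ωB97M-V/def2-TZVP//B3LYP-D3(BJ)/def2-SVP in the gas phase, in free energy (harmonic, 1 atm), above the reactant at its lowest located minimum. The low-mode treatment gives a barrier of 24.6 kcal/mol at ωB97M-V/def2-TZVP//B3LYP-D3(BJ)/def2-SVP in the gas phase, in free energy (low modes after Grimme, 1 atm), above the reactant at its lowest located minimum. One convention remains to be checked. The standard state of a free energy for dissolved species is the fixed reference concentration, and not the fixed pressure of a gas, at which every species is counted. On that footing the step has a barrier of 24.9 kcal/mol at ωB97M-V/def2-TZVP//B3LYP-D3(BJ)/def2-SVP in the gas phase, in free energy (harmonic, 1 M), above the reactant at its lowest located minimum. With the low-mode treatment it has a barrier of 24.6 kcal/mol at ωB97M-V/def2-TZVP//B3LYP-D3(BJ)/def2-SVP in the gas phase, in free energy (low modes after Grimme, 1 M), above the reactant at its lowest located minimum.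

And what if the structures stay and the method changes? One set of structures, the saddle point and the minima on both sides as optimised at B3LYP-D3(BJ)/def2-SVP, gives a barrier in electronic energy above the reactant at its lowest located minimum in the gas phase of 22.1 kcal/mol at B3LYP-D3(BJ)/def2-SVP, 24.6 kcal/mol at B3LYP/6-31G(d), 21.5 kcal/mol at B3LYP-D3(BJ)/def2-TZVP and 24.7 kcal/mol at ωB97M-V/def2-TZVP. Two of those values need a direct comparison with the level that supplied the geometries. Set against B3LYP-D3(BJ)/def2-SVP, B3LYP/6-31G(d)//B3LYP-D3(BJ)/def2-SVP raises the barrier, counted from the reactant at its lowest located minimum, by 2.5 kcal/mol; both barriers are in electronic energy in the gas phase. Set against B3LYP-D3(BJ)/def2-SVP, B3LYP-D3(BJ)/def2-TZVP//B3LYP-D3(BJ)/def2-SVP moves the barrier, counted from the reactant at its lowest located minimum, by 0.6 kcal/mol: the two values count as about the same; both barriers are in electronic energy in the gas phase.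

Where, then, does the step lead? The path shows a reaction energy of -15.7 kcal/mol at B3LYP-D3(BJ)/def2-SVP in the gas phase, in electronic energy, between the minima at the two ends of the path. The same path has a reaction energy of -13.5 kcal/mol at ωB97M-V/def2-TZVP//B3LYP-D3(BJ)/def2-SVP in the gas phase, in electronic energy, between the minima at the two ends of the path. The reactant and product show a reaction energy of -10.6 kcal/mol at ωB97M-V/def2-TZVP//B3LYP-D3(BJ)/def2-SVP in the gas phase, in electronic energy, between the reactant and the product, each at its lowest located minimum. The blind forecast of -13.0 kcal/mol for the reaction energy in electronic energy between the reactant and the product, each at its lowest located minimum at ωB97M-V/def2-TZVP//B3LYP-D3(BJ)/def2-SVP in the gas phase came out 2.4 kcal/mol too low.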